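Two bonds have to break in `C[C@:3]12C[C@@H](Oc3ccccc3)[C@H:7]([CH:2]=[N:5]1)[N:8]=[N:1]2>>C[C:3]1=[N:5][CH:2]=[CH:7][C@H](Oc2ccccc2)C1.[N:8]#[N:1]`: C3-N1 and N8-C7. Do you see any bond formed between atoms that were apart? You do not: everything else is a change of order among bonds already there.

Look at the reactant with me. C3 carries the methyl group and C7 a hydrogen, and these two bridgehead atoms are linked by three bridges: one holds N1 and N8, another N5 and C2, and a third two carbons, one of which bears the phenoxy group. What becomes of those bridges? Cut C3-N1 and N8-C7, and N1 and N8 leave as dinitrogen, while N1-N8 rises to a triple bond. In the part that remains, C3-N5 rises to a double bond, C7-C2 rises to a double bond, and C2-N5 drops to a single bond. You are left with a ring of six atoms, and the phenoxy group stands on the carbon next to C7.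

As drawn, from left to right, this step is a retro-Diels-Alder loss of dinitrogen from the bridged adduct of an azine and an alkene or allene.

The saddle point and the minima on both sides were optimised at B3LYP-D3(BJ)/def2-SVP, and each other level here is a single point on those structures. How high is the saddle point above the reactant, and how far does that number differ from level to level? Here the level is B3LYP-D3(BJ)/def2-SVP in the gas phase, energies are told in electronic energy and a barrier is measured from the reactant at its lowest located minimum, save where something else is named. The optimised structures themselves come to a 6.2 kcal/mol barrier at B3LYP-D3(BJ)/def2-SVP in the gas phase, in electronic energy, above the reactant at its lowest located minimum. Keep those structures, and the next calculation brings an 8.4 kcal/mol barrier at M06-2X/6-311+G(d,p)//B3LYP-D3(BJ)/def2-SVP in the gas phase, in electronic energy, above the reactant at its lowest located minimum. Change the basis set, and you read an 8.9 kcal/mol barrier at M06-2X/6-31G(d)//B3LYP-D3(BJ)/def2-SVP in the gas phase, in electronic energy, above the reactant at its lowest located minimum. The next single point yields an 8.8 kcal/mol barrier at PBE0-D3(BJ)/def2-TZVP//B3LYP-D3(BJ)/def2-SVP in the gas phase, in electronic energy, above the reactant at its lowest located minimum. The remaining one stands at a 9.9 kcal/mol barrier at ωB97X-D/def2-TZVP//B3LYP-D3(BJ)/def2-SVP in the gas phase, in electronic energy, above the reactant at its lowest located minimum.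

What about the two ends of the step, the reactant against the ring product and dinitrogen? The optimised structures give a reaction energy of -33.3 kcal/mol at B3LYP-D3(BJ)/def2-SVP in the gas phase, in electronic energy, between the separate, relaxed molecules of the two sides. The single points, in the same order, start with a reaction energy of -36.3 kcal/mol at M06-2X/6-311+G(d,p)//B3LYP-D3(BJ)/def2-SVP in the gas phase, in electronic energy, between the separate, relaxed molecules of the two sides. Then you have a reaction energy of -31.6 kcal/mol at M06-2X/6-31G(d)//B3LYP-D3(BJ)/def2-SVP in the gas phase, in electronic energy, between the separate, relaxed molecules of the two sides. Next comes a reaction energy of -29.3 kcal/mol at PBE0-D3(BJ)/def2-TZVP//B3LYP-D3(BJ)/def2-SVP in the gas phase, in electronic energy, between the separate, relaxed molecules of the two sides. The remaining one gives a reaction energy of -37.0 kcal/mol at ωB97X-D/def2-TZVP//B3LYP-D3(BJ)/def2-SVP in the gas phase, in electronic energy, between the separate, relaxed molecules of the two sides.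

Now return to the barrier and place each single point beside the level of the optimisation, taking them in the same order. To begin, set against B3LYP-D3(BJ)/def2-SVP, M06-2X/6-311+G(d,p)//B3LYP-D3(BJ)/def2-SVP raises the barrier, counted from the reactant at its lowest located minimum, by 2.2 kcal/mol; both barriers are in electronic energy in the gas phase. With the other basis set, set against B3LYP-D3(BJ)/def2-SVP, M06-2X/6-31G(d)//B3LYP-D3(BJ)/def2-SVP raises the barrier, counted from the reactant at its lowest located minimum, by 2.7 kcal/mol; both barriers are in electronic energy in the gas phase. Next, set against B3LYP-D3(BJ)/def2-SVP, PBE0-D3(BJ)/def2-TZVP//B3LYP-D3(BJ)/def2-SVP raises the barrier, counted from the reactant at its lowest located minimum, by 2.6 kcal/mol; both barriers are in electronic energy in the gas phase. Finally, set against B3LYP-D3(BJ)/def2-SVP, ωB97X-D/def2-TZVP//B3LYP-D3(BJ)/def2-SVP raises the barrier, counted from the reactant at its lowest located minimum, by 3.7 kcal/mol; both barriers are in electronic energy in the gas phase.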